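`CC(C)CC(C)(C)[c:6]1[n:2][s:4][c:3](=O)[o:7]1`

The bonds to sort out are C6-O7, S4-C3, C6-N2 and C3-O7 in `CC(C)CC(C)(C)[c:6]1[n:2][s:4][c:3](=O)[o:7]1>>CC(C)CC(C)(C)[C:6]#[N+:2][S-:4].O=[C:3]=[O:7]`. The step drawn here, read from left to right, is a loss of carbon dioxide from a 1,3,4-oxathiazol-2-one to a nitrile sulfide.

Take the starting material atom by atom. It is a five-membered ring of two carbons, one nitrogen, one sulfur and one oxygen. Walk round it from the substituted carbon: C6 is bonded to N2, N2 to S4, S4 to C3, C3 to O7, and O7 back to C6. C3 bears a carbonyl oxygen outside the ring, and that is its only substituent. C6 bears the one carbon substituent on the ring, a tertiary alkyl group. The carbon attached to C6 carries two methyl groups and a methylene, and that methylene is joined to an isopropyl end. N2, S4 and O7 carry no substituent at all.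

Now the changes, bond by bond. C6-O7 breaks, which takes the ring oxygen away from the substituted carbon. S4-C3 breaks as well, which takes the carbonyl carbon away from sulfur. These two breaking bonds share no atom, and no new bond forms between atoms that were apart in the reactant. With both gone, the ring is cut in two places and falls into two fragments.

One fragment holds C3, O7 and the carbonyl oxygen. That is carbon dioxide, `O=[C:3]=[O:7]`, and C3-O7 is drawn there as a double bond, like the other carbon-oxygen bond of that molecule. The second fragment holds C6, N2 and S4 as an open chain, the nitrile sulfide `CC(C)CC(C)(C)[C:6]#[N+:2][S-:4]`. C6-N2 is drawn there as a triple bond. N2 carries a formal plus charge and S4 a formal minus charge, and N2 stays bonded to S4 from one end of the reaction to the other. The tertiary alkyl group stays on C6, and none of its own bonds changes as drawn. One neutral ring goes in, and one neutral molecule of carbon dioxide and one chain with two formal charges come out.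

Counted from the minimum at the reactant end of the path, the energies are electronic, at B3LYP-D3(BJ)/def2-SVP in the gas phase; how far a bond has come is measured by the share made of its change in Wiberg bond order from end to end of the path. 31.9 kcal/mol up to the saddle point, +9.5 kcal/mol from end to end of the path. The saddle point in numbers: C6-O7 2.07 Å (bond order 0.25) and S4-C3 2.16 Å (bond order 0.55). There the two breaking bonds have come 62% of their way on the mean; in its class, 144 steps computed alike, the median is 62% and eight of ten lie between 61% and 62%: this step lies at the upper edge of that span, within a point of its end. Halved at the median of their reaction energies, +8.4 kcal/mol, these steps show a median of 62% at the saddle points of the less uphill half and of 62% in the other half: within a point of each other: in this class the two halves do not part; this step is of the more uphill half. Three classes computed alike, in the order of their median reaction energies, each with that median and with the median of how far the bonds have come at its saddle points: a 1,3-dipolar cycloaddition of an azide to an alkyne, 153 steps: -66.5 kcal/mol, 22%; a 1,3-dipolar cycloaddition of a nitrone to an imine, 39 steps: -12.6 kcal/mol, 44%; this step's class, 144 steps: +8.4 kcal/mol, 62%. In 100 of every 100 steps of this step's class the bond that stands in C6-O7's place is further along at the saddle point than the one in S4-C3's, in 0 the other way round; in 0 the two are level or no call can be made; in this step C6-O7 is the further along. On a next step of this step's class allow for one point to either side of the class's median: eight of ten or more of its steps lie within that.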